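`COC[N:1]=[N+:2]=[N-:7].C1[CH:4]=[CH:8]1`

Five atoms, N1, N2, N7, C8 and C4, form the ring of reacting atoms at the saddle point of `COC[N:1]=[N+:2]=[N-:7].C1[CH:4]=[CH:8]1>>COC[N:1]1[N:2]=[N:7][C@@H:8]2C[C@H:4]12`. As drawn, from left to right, this step is a 1,3-dipolar cycloaddition of an azide to an alkene.

The azide is `COC[N:1]=[N+:2]=[N-:7]`: a chain of three nitrogens, N1, N2 and N7, in which the middle atom N2 carries a formal positive charge and the terminal atom N7 a formal negative charge. N1 is the nitrogen bonded to carbon. It bears a methoxymethyl group: a methylene carbon joined to an ether oxygen, which in turn carries a methyl group. N7 bears no substituent. The alkene is `[CH:8]1=[CH:4]C1`, cyclopropene, a ring of three carbons. C4 and C8 are its two alkene carbons. Each bears one hydrogen, and each is bonded to the third ring carbon, an unlabelled methylene group that gains and loses no bond in this step.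

Two bonds form. N1-C4 joins the substituted end of the azide to one alkene carbon, and N7-C8 joins the bare end to the other. N1-N2 drops to a single bond, and C4-C8 drops to a single bond. N2-N7 is drawn as a double bond on both sides of the arrow. No bond breaks as drawn.

The product, `COC[N:1]1[N:2]=[N:7][C@@H:8]2C[C@@H:4]21`, carries no formal charges and holds a new five-membered ring, which shares C4-C8 with the three-membered ring. N1 now bears the methoxymethyl group, N2 and C4, while C4 and C8 are drawn as stereocentres, each with one new bond to nitrogen.

Counted from the separated molecules; in this class two molecules meet at the saddle point; all at B3LYP-D3(BJ)/def2-SVP in the gas phase, the geometries and harmonic frequencies too. Vibrations keep half a quantum each even at absolute zero: the zero-point energy; its change on the way to the saddle point goes into the barrier. This reaction's barrier: 8.9 kcal/mol in electronic energy, 10.0 kcal/mol with zero-point energy; the correction is +1.1 kcal/mol. 470 reactions counted for the class: a median correction of +1.1 kcal/mol, four in five between +0.9 kcal/mol and +1.4 kcal/mol. Adding 1.1 kcal/mol to the electronic barrier of each of these reactions gave the one with zero-point energy to within 0.3 kcal/mol in at least four cases in five: the margin to keep. Here: 8.9 kcal/mol plus 1.1 kcal/mol makes 10.0 kcal/mol, against 10.0 kcal/mol computed: 0.0 kcal/mol apart, inside the margin.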